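A: The forecaster thought a base was built into the reactant itself.

B: Show me the step.

A: Here it is: `C[N+:7](C)([CH2-:2])[CH2:3][CH2:1]C#N>>C[N:7](C)[CH3:2].N#C[CH:1]=[CH2:3]`. As drawn, from left to right, this step is an alpha',beta elimination of a free ammonium ylide over five centres, the ylide carbon taking the beta hydrogen, giving an alkene and a tertiary amine.

B: Which atoms carry what?

A: N7 carries the formal positive charge and two methyl groups. Its neighbour C2 carries the formal negative charge. C3 joins N7 to C1, and C1 holds H1 and the cyano group.

B: Which bonds change?

A: H1-C2 forms, while H1-C1 and C3-N7 break. C1-C3 rises to a double bond, and the nitrogen leaves as a neutral amine.

B: What did the forecaster make of that?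

A: The forecaster reasoned that C2 would pull H1 off C1 while C3-N7 cleaved. It argued that the cyano group would acidify H1 and stabilise negative charge at C1.

B: And the nitrogen end?

A: The forecaster judged that the positive N7 would be an excellent leaving group. It expected C3-N7 to be moderately stretched at the transition state, with H1 already between the two carbons.

B: Where did it place the transition state along the path?

A: The forecaster argued that a high-energy zwitterion going to two neutral molecules would be strongly exothermic. A step like that should have an early transition state, close to the reactant.

B: And the height?

A: The basic C2 and the acidified H1 should make the step easy. The forecaster reasoned that the cost would lie in the cyclic geometry and in losing some favourable charge separation, and it expected a barrier from that balance.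

B: Then the calculation. How high is the climb?

A: What follows is electronic energy at ωB97M-V/def2-TZVP on geometries from B3LYP-D3(BJ)/def2-SVP in the gas phase wherever nothing else is named, with each barrier counted from the minimum at the reactant end of the path. The climb comes out as a barrier of 9.3 kcal/mol in electronic energy above the minimum at the reactant end of the path at ωB97M-V/def2-TZVP//B3LYP-D3(BJ)/def2-SVP in the gas phase. The blind forecast of 20.0 kcal/mol for the barrier in electronic energy above the minimum at the reactant end of the path at ωB97M-V/def2-TZVP//B3LYP-D3(BJ)/def2-SVP in the gas phase came out 10.7 kcal/mol too high.

B: What lies between the two ends?

A: The step delivers a reaction energy of -41.0 kcal/mol in electronic energy between the minima at the two ends of the path at ωB97M-V/def2-TZVP//B3LYP-D3(BJ)/def2-SVP in the gas phase. The path runs in one stage.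

B: Now the bonds. What of H1-C1?

A: The optimised structure has H1-C1 at 1.11 Å at the reactant end of the path and H1-C1 at 1.13 Å at the transition state. The forecast of 1.30 Å for H1-C1 came out 0.17 Å too long.

B: And the bond to the nitrogen?

A: In the calculation we meet C3-N7 at 1.54 Å at the reactant end of the path, then C3-N7 at 1.82 Å at the transition state. The forecast of 1.85 Å for C3-N7 came out 0.03 Å too long, which counts as a hit.

B: And the carbon that receives H1?

A: The saddle point holds H1-C2 at 2.16 Å, and the path ends with H1-C2 at 1.10 Å at the product end of the path.

B: Where does the charge sit, and how far has each bond come?

A: Charges are IAO charges and bond orders are Wiberg bond orders in the IAO basis, at B3LYP-D3(BJ)/def2-SVP. Around C2 the calculation has C2 with a charge of -0.67 e at the reactant end of the path and C2 with a charge of -0.55 e at the transition state. C3 comes with C3 with a charge of -0.15 e at the reactant end of the path and C3 with a charge of -0.25 e at the transition state.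

B: The bond orders?

A: The saddle point carries a bond order of 0.82 for H1-C1, a bond order of 0.61 for C3-N7 and a bond order of 0.10 for H1-C2. C1 and C3 share a bond order of 1.06 for C1-C3.

B: And as progress?

A: H1-C2 has made 7% of its change in bond order, and H1-C1 has made 7% of its change in bond order. C3-N7 has made 33% of its change in bond order. At the transition state, C3-N7 is further along than H1-C1. On average the three forming and breaking bonds stand at 16% of their change in bond order at the transition state.

B: And the position of the transition state on the path?

A: The blind forecast that the transition state would be early holds: this is an early transition state.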